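Which groups sit on the reacting atoms of `CCC/[CH:4]=[S+:6]/[O-:1].C[C:5]#[C:2]Br>>CCC[C@@H:4]1[S:6][O:1][C:5](C)=[C:2]1Br`? C4 carries a propyl group and one hydrogen, and its double bond runs to S6, which bears the formal positive charge and holds O1 with the formal negative charge. Across the triple bond, C2 carries bromine and C5 a methyl group. As drawn, from left to right, this step is a 1,3-dipolar cycloaddition of a sulfine (a thiocarbonyl oxide) to an alkyne.

What must change for that to happen? Two bonds form, C4-C2 and O1-C5, and C4-S6 drops to a single bond. The product as drawn is a five-membered ring of C4, S6, O1, C5 and C2, with a double bond between C5 and C2.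

What can be said about the cost of getting there from the structures alone? The forecaster reasoned that the sulfine would be a sluggish dipole and the alkyne a reluctant partner. It thought that bending the linear alkyne and pyramidalising C4 would push the barrier up. And what about the energy released at the end? The forecaster judged that trading the weak carbon-sulfur pi bond and one alkyne pi bond for a carbon-carbon and a carbon-oxygen bond would clearly pay. It expected the weak sulfur-oxygen bond and the ring itself to keep the gain in check.

A number needs its terms fixed: what follows is electronic energy at ωB97M-V/def2-TZVP on geometries from B3LYP-D3(BJ)/def2-SVP in the gas phase wherever nothing else is named, with each barrier counted from the separated molecules. How high, then, is the saddle point? The calculation arrives at a barrier of 19.9 kcal/mol in electronic energy above the separated molecules at ωB97M-V/def2-TZVP//B3LYP-D3(BJ)/def2-SVP in the gas phase. The blind forecast of 26.0 kcal/mol for the barrier in electronic energy above the separated molecules at ωB97M-V/def2-TZVP//B3LYP-D3(BJ)/def2-SVP in the gas phase was 6.1 kcal/mol too high.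

A barrier needs a zero: from where else can this one be counted? The two partners can also begin as one complex, and that start yields a barrier of 24.6 kcal/mol in electronic energy above the complex of the two partners at ωB97M-V/def2-TZVP//B3LYP-D3(BJ)/def2-SVP in the gas phase.

How much does the height move when the method alone changes? The barrier in electronic energy above the separated molecules in the gas phase, always with the saddle point and the minima on both sides as optimised at B3LYP-D3(BJ)/def2-SVP, comes to 9.7 kcal/mol at B3LYP-D3(BJ)/def2-SVP, 20.9 kcal/mol at M06-2X/def2-TZVP, 15.6 kcal/mol at ωB97X-D/def2-SVP and 19.9 kcal/mol at ωB97M-V/def2-TZVP. Taken one at a time, in electronic energy in the gas phase, the change from B3LYP-D3(BJ)/def2-SVP to M06-2X/def2-TZVP//B3LYP-D3(BJ)/def2-SVP raises the barrier, counted from the separated molecules, by 11.3 kcal/mol. In electronic energy in the gas phase, the change from B3LYP-D3(BJ)/def2-SVP to ωB97X-D/def2-SVP//B3LYP-D3(BJ)/def2-SVP raises the barrier, counted from the separated molecules, by 5.9 kcal/mol.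

Where does the step lead? The path ends with a reaction energy in electronic energy between the minima at the two ends of the path at ωB97M-V/def2-TZVP//B3LYP-D3(BJ)/def2-SVP in the gas phase that comes to -54.3 kcal/mol. The geometries' own method gives a reaction energy in electronic energy between the minima at the two ends of the path at B3LYP-D3(BJ)/def2-SVP in the gas phase that comes to -62.7 kcal/mol. The free molecules show a reaction energy in electronic energy between the separate, relaxed molecules of the two sides at ωB97M-V/def2-TZVP//B3LYP-D3(BJ)/def2-SVP in the gas phase that comes to -59.1 kcal/mol. The blind forecast of -32.0 kcal/mol for the reaction energy in electronic energy between the separate, relaxed molecules of the two sides at ωB97M-V/def2-TZVP//B3LYP-D3(BJ)/def2-SVP in the gas phase was 27.1 kcal/mol too high.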